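Notes to self on one fragmentation step. The forecaster could see the drawn structures, the list of bonds that change, and the level and medium that were asked about. It could see no energy, no length and no bond order from the calculation.

The step as drawn is `C[O:6]/[CH:5]=[C:3](/C)[CH:8](N)[CH3:4]>>N[CH:8]=[CH2:4].C[OH:6].C[C:3]#[CH:5]`. The reactant `C[O:6]/[CH:5]=[C:3](/C)[CH:8]([CH3:4])N` goes to three molecules: `[CH2:4]=[CH:8]N`, `C[OH:6]` and `[CH:5]#[C:3]C`. Reading the labels: H4 sits on the methyl carbon C4, C4 is bonded to C8, C8 carries the amino group and is bonded to C3, C3 is doubly bonded to C5, and C5 carries the methoxy oxygen O6. Between reactant and products O6-H4 forms. C4-H4 breaks, C8-C3 breaks, and C5-O6 breaks. In the drawn products C8-C4 rises to a double bond, and the C3-C5 double bond of the reactant is drawn triple. The reacting atoms H4, C4, C8, C3, C5 and O6 make a ring of six at the saddle point.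

Now the forecast, retold briefly. The forecaster pictured a six-centre fragmentation of the retro-ene type. It reasoned that the electronic cost should come from weakening a carbon-carbon single bond and a carbon-oxygen bond at once, and that the new alkyne would be only partly built at the transition state. The forecaster thought the amino group on C8 would take up the character developing there and so bring the barrier down. The forecaster judged the methoxy oxygen a good acceptor for the hydrogen, so that the hydrogen transfer should not be the bottleneck. It expected the carbon-carbon cleavage to be the bottleneck. The forecaster concluded that the barrier should be large but not extreme. On geometry, the forecaster assumed that transition states of this type would be roughly synchronous and would sit near the middle of the reorganisation. It expected the carbon-carbon bond to be stretched and the hydrogen to be roughly shared between carbon and oxygen, since the forecaster thought the new bond to oxygen should be strong.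

Then the calculation, geometry before energy. For the four forming and breaking bonds the saddle point has lengths of 1.53 Å for O6-H4 and 1.19 Å for C4-H4 and 2.56 Å for C8-C3 and 1.96 Å for C5-O6 at the transition state. A word on definitions for what comes next: the charges are IAO charges and the bond orders are of Wiberg's kind, in the IAO basis, at B3LYP-D3(BJ)/def2-SVP on the data set's geometries. The calculation gives O6-H4 with a bond order of 0.23 at the transition state and C4-H4 with a bond order of 0.67. For the two heavy-atom cleavages, the bond order of C5-O6 at the transition state, 0.40, is larger than that of C8-C3, 0.18. The two bonds that gain order come out as C8-C4 with a bond order of 1.20 at the transition state and C3-C5 with a bond order of 2.43. On how far each of the two bonds to H4 has come: O6-H4 has made 26% of its change in bond order, and C4-H4 has made 30% of its change in bond order. For the heavy-atom bonds, C8-C3 has made 82% of its change in bond order, and C5-O6 has made 61% of its change in bond order. Hydrogen transfer set against carbon-carbon cleavage: at the transition state, O6-H4 is less advanced than C8-C3. The transition state is thus less synchronous than the forecaster had guessed. Averaged, the four forming and breaking bonds have made 50% of their change in bond order on average at the transition state. The charges at the two ends of the hydrogen transfer are a charge of -0.53 e on O6 and a charge of -0.45 e on C4.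

Convention for the energies: barriers are counted from the reactant as the data set optimised it on its own; unless something else is named they are given in electronic energy, in the gas phase, at B3LYP-D3/TZVP. Bond orders and charges are ours, at B3LYP-D3(BJ)/def2-SVP on the geometries of the RGD1 data set; the energies are that set's own, at B3LYP-D3/TZVP; the set assigned the saddle point to this reaction with a trained classifier, and it reports no path followed from it at a DFT level. The calculation gives a barrier in electronic energy at B3LYP-D3/TZVP in the gas phase (above the reactant as the data set optimised it on its own) that comes to 99.1 kcal/mol. For the two sides it gives a reaction energy in electronic energy at B3LYP-D3/TZVP in the gas phase (between the molecules of the two sides, each as the data set optimised it on its own) that comes to 48.3 kcal/mol. For the way back it gives a reverse barrier in electronic energy at B3LYP-D3/TZVP in the gas phase (above the separate products, each as the data set optimised it on its own) that comes to 50.8 kcal/mol.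

Verdicts, item by item. On the barrier: the blind forecast of 52.0 kcal/mol for the barrier in electronic energy at B3LYP-D3/TZVP in the gas phase (above the reactant as the data set optimised it on its own) lies 47.1 kcal/mol under the calculated value. On the new bond to oxygen: the blind forecast of 1.32 Å for O6-H4 at the transition state is 0.21 Å shorter than the calculated value. On the carbon-carbon bond: the forecast of 2.15 Å for C8-C3 is 0.41 Å shorter than the calculated value. On the position of the transition state: the blind forecast that the transition state would be central holds: this is a central transition state.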